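In `C[C:8]([CH3:5])=[CH:9]/[CH:7]=[N:1]/C1CC1>>C[C:8](=[CH2:5])/[CH:9]=[CH:7]\[NH:1]C1CC1` the bonds to be made and broken are H5-N1, which forms, and H5-C5, which breaks. As drawn, from left to right, this step is a [1,5] sigmatropic shift of hydrogen from a methyl group, cis to the imine carbon and facing the lone pair of nitrogen, to the nitrogen of a 1-azadiene, giving a dienamine. The reactant is an imine in which N1 carries a cyclopropyl group and is double-bonded to C7. C7 bears one hydrogen and a single bond to C9, and C9, with one hydrogen of its own, is double-bonded to C8. C8 carries two methyl groups; C5 is the carbon of the one that gives up H5. In the product N1 bears the former H5, and C5 is a methylene end. C5-C8 rises to a double bond, and C9-C7 rises to a double bond. C8-C9 drops to a single bond, and C7-N1 drops to a single bond. Barriers from the reactant at its lowest located minimum, in electronic energy, in the gas phase, on geometries optimised at B3LYP-D3(BJ)/def2-SVP. At B3LYP-D3(BJ)/def2-SVP this step's barrier is 28.6 kcal/mol, at B3LYP-D3(BJ)/def2-TZVP 31.0 kcal/mol: a move by +2.4 kcal/mol. The median move among 193 steps of its class computed alike is +1.8 kcal/mol; eight of ten are found in the span from +1.5 kcal/mol to +2.7 kcal/mol: this step lies inside that span. The barrier at B3LYP-D3(BJ)/def2-TZVP of a next step computed alike is estimated by its barrier at B3LYP-D3(BJ)/def2-SVP with the class's median added, give or take 0.9 kcal/mol: in eight of ten cases or more a counted step stayed within the allowance. With no median added, this step's two barriers, 28.6 kcal/mol and 31.0 kcal/mol, are 2.4 kcal/mol apart; after the median is added the sum, 30.4 kcal/mol, stands 0.6 kcal/mol away, within the allowance. The 193 steps counted include this step.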